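Consider the ring opening `N[C@@H]1C[CH2:4]/[C:2]1=[N:8]\[H]>>N[C@H](C[CH3:4])[C:2]#[N:8]`. The following convention applies: barriers are counted from the reactant as the data set optimised it; unless something else is named they are given in electronic energy, in the gas phase, at ωB97X-D3/def2-TZVP. The data set of Grambow, Pattanaik and Green reports no path followed down from this saddle point; it checked that the motion of the imaginary mode fits the bonds that change; the energies at ωB97X-D3/def2-TZVP are the set's, and the bond orders, the charges and any energy named at B3LYP-D3(BJ)/def2-SVP are ours, on the set's geometries. The data set lists this step in the opposite direction: the side told here as the reactant is the one that it lists as the product, and the barrier told here is counted from the data set's own energies of the saddle point and of that side. How high is the barrier, and what are the C4-C2, N8-H8 and C4-H8 distances at the transition state?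

What do the drawn structures say? The reactant `[H]/[N:8]=[C:2]1\[CH2:4]C[C@H]1N` is a four-membered carbon ring. One ring carbon, C2, carries an exocyclic imine nitrogen, N8, which bears the hydrogen H8. On one side of C2 stands the ring carbon with the amino group, on the other the methylene carbon C4. The product `CC[C@@H](N)C#N` is an open chain with a cyano group on the carbon that holds the amino group, and an ethyl group beside it.

Which bonds change? The ring bond C4-C2 breaks. The bond N8-H8 breaks as well. The bond C4-H8 forms, which turns the methylene carbon into the methyl group of the chain. The bond between C2 and N8 is drawn double in the reactant and triple in the product.

What kind of transition state does this ask for? The four reacting atoms C4, C2, N8 and H8 form a ring of four atoms, with H8 held between N8 and C4.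

How long are the changing bonds in that ring? For reference, the reactant shows a C4-C2 distance of 1.52 Å in the reactant as the data set optimised it and an N8-H8 distance of 1.02 Å. The calculation gives lengths of 1.95 Å for C4-C2 and 1.34 Å for N8-H8 and 1.64 Å for C4-H8 at the transition state. The product has a C4-H8 distance of 1.09 Å in the product as the data set optimised it.

How far has each bond changed at the saddle point? For what comes next, bond orders are Wiberg bond orders in the IAO basis and charges are IAO charges, at B3LYP-D3(BJ)/def2-SVP on the data set's geometries. On the two breaking bonds: C4-C2 has made 63% of its change in bond order at the transition state, and N8-H8 has made 71% of its change in bond order. On the new bond: C4-H8 has made 17% of its change in bond order. Set against each breaking bond, at the transition state, C4-C2 is further along than C4-H8, and at the transition state, N8-H8 is further along than C4-H8. The calculation also finds C2-N8 with a bond order of 2.17 at the transition state.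

Where does that place the saddle point between the two sides? The calculation finds that on average the three forming and breaking bonds stand at 50% of their change in bond order, and the transition state is central.

What does the hydrogen look like while it is held between two atoms? The calculation puts 0.23 e on H8 in the reactant as the data set optimised it. At the saddle point it puts 0.38 e on H8 at the transition state and -0.47 e on C4. The mode at the saddle point has a single imaginary frequency of 2167i cm-1.

How high is the barrier? The calculation gives a barrier of 85.3 kcal/mol in electronic energy at ωB97X-D3/def2-TZVP in the gas phase (above the reactant as the data set optimised it).

How do the two sides compare in energy? The calculation gives a -17.1 kcal/mol reaction energy in electronic energy at ωB97X-D3/def2-TZVP in the gas phase (between the two sides as the data set optimised them). For the way back it gives a reverse barrier in electronic energy at ωB97X-D3/def2-TZVP in the gas phase (above the product as the data set optimised it) that comes to 102.4 kcal/mol.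

Answer: a barrier of 85.3 kcal/mol in electronic energy at ωB97X-D3/def2-TZVP in the gas phase (above the reactant as the data set optimised it); C4-C2 at 1.95 Å and N8-H8 at 1.34 Å and C4-H8 at 1.64 Å at the transition state.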